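Take the reaction as drawn, and read off what sits on the atoms that react: `COC(=O)[c:8]1c(=O)o[cH:3][cH:4][cH:5]1.C[C:7](C=O)=[CH2:1]>>COC(=O)[C@@:8]12C(=O)O[C@@H:3]([CH:4]=[CH:5]1)[C@@:7](C)(C=O)[CH2:1]2`. As drawn, from left to right, this step is a Diels-Alder reaction of a 2-pyrone with an alkene.

What are you looking at on the left? The first molecule is a six-membered ring with one ring oxygen and a lactone carbonyl group. A methyl ester group stands on C8, right beside that carbonyl carbon. C3, at the other reacting end of the ring, carries a hydrogen and is bonded to the ring oxygen. The second molecule is the alkene, with its double bond between C1 and C7. C1 is the methylene end, and C7 carries a methyl group and a formyl group.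

Which end meets which? C8-C1 forms, joining the methylene end to the carbon that bears the ester group. C3-C7 forms, joining the carbon with the methyl and formyl groups to the ring carbon bonded to oxygen. Does any bond break outright? None does as drawn. C1-C7 drops to a single bond. C8-C5 drops to a single bond, and C4-C3 drops to a single bond as well. C5-C4 rises to a double bond.

And on the right? You have one molecule, a bicyclic lactone. C8 and C3 are its bridgeheads, and three bridges link them: C5 and C4, C1 and C7, and the lactone carbonyl carbon with the ring oxygen. C8, C3 and C7 are stereocentres in the product as drawn.

The class is one in which two molecules become one; everything here is at B3LYP-D3(BJ)/def2-SVP in the gas phase, the geometries and harmonic frequencies too; a reaction energy here is the product side's energy less the reactant side's, taken between the separate, relaxed molecules of the two sides. For this step the calculation gives a reaction energy of -20.4 kcal/mol in electronic energy and of -16.4 kcal/mol with zero-point energy: its correction is +4.0 kcal/mol. Zero-point energy is what vibrations hold even at absolute zero; one molecule made from two has more vibrations than the two had together. Over all 22,029 computed steps in which two molecules become one, whatever their class, none larger than 28 non-hydrogen atoms, the corrections centre on a median of +4.5 kcal/mol, with four in five between +3.4 kcal/mol and +5.6 kcal/mol; so a step of no known class is estimated by its electronic reaction energy plus 4.5 kcal/mol, with 1.1 kcal/mol as the margin. That count is mostly of cycloadditions, though, and a whole class of any kind can lie outside its margin. Within the class, over 317 counted steps, the correction has its median at +4.5 kcal/mol; +4.1 kcal/mol to +4.9 kcal/mol holds four of five; this step lies under that range. With the class known, add 4.5 kcal/mol to a further step's electronic reaction energy to get the one with zero-point energy, with a margin of 0.4 kcal/mol (how far that range reaches from its median); the two margins come from how far the corrections scatter; the error of the level itself is in neither. On this step the coarser rule gives -15.9 kcal/mol against -16.4 kcal/mol computed: 0.5 kcal/mol apart, inside the coarser rule's margin of 1.1 kcal/mol. With the class known, -20.4 kcal/mol plus 4.5 kcal/mol comes to -15.9 kcal/mol, which leaves 0.5 kcal/mol to the computed -16.4 kcal/mol, outside the class's margin of 0.4 kcal/mol; of the two rules neither lands nearer.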